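`O=C1CC[N+:9](=[CH2:6])[N-:8]1.COC(OC)[CH:4]=[CH2:7]`

Student: What does swapping the dimethoxymethyl group on C4 for a dimethoxyboryl group do to this reaction?

Tutor: Start with what both reactions share. The partner common to both is `O=C1CC[N+:9](=[CH2:6])[N-:8]1`, a five-membered ring in which N9 carries a double bond to the methylene carbon C6 and N8 carries the formal negative charge. The alkene in both has C4 double-bonded to C7, and C7 is a bare methylene end. The drawn reaction for the dimethoxymethyl member is `O=C1CC[N+:9](=[CH2:6])[N-:8]1.COC(OC)[CH:4]=[CH2:7]>>COC(OC)[C@@H:4]1[N:8]2C(=O)CC[N:9]2[CH2:6][CH2:7]1`. Two new bonds form, C6-C7 and N8-C4. C6-N9 drops to a single bond, and C7-C4 drops to a single bond.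

Only the group on C4 differs. The alkene of the dimethoxyboryl member is `COB(OC)[CH:4]=[CH2:7]`, with its group bonded to C4 through boron, while the dimethoxymethyl group is bonded there through carbon. The change therefore sits directly on an atom that gains a bond, N8-C4.

The open questions are these. How high does each barrier stand? How far has each new bond come at the transition state? What charge sits on C4 and on C7?

Take the barrier. Unless something else is named, an energy here is an electronic energy at ωB97M-V/def2-TZVP on geometries from B3LYP-D3(BJ)/def2-SVP in the gas phase and a barrier is counted from the separated molecules. In the calculation, going from the dimethoxymethyl member to the dimethoxyboryl member lowers the barrier in electronic energy above the separated molecules at ωB97M-V/def2-TZVP//B3LYP-D3(BJ)/def2-SVP in the gas phase by 3.2 kcal/mol, from 5.1 kcal/mol to 1.9 kcal/mol.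

Now the transition states. Bond orders are Wiberg bond orders in the IAO basis and charges are IAO charges, at B3LYP-D3(BJ)/def2-SVP. The transition state is early in both members, and the two members are about the same in the mean share of their change in bond order that the two forming bonds have made, the charge on C6 and the charge on N8, all at the transition state.

The group stands on C4, and the next bond to ask about is N8-C4. Where does it stand against C6-C7 in the boron case? At the transition state of the dimethoxyboryl member, C6-C7 is further along than N8-C4. How evenly do the two bonds change? On that point, the synchronicity at the transition state of the dimethoxyboryl member, 0.65, is smaller than that at the transition state of the dimethoxymethyl member, 0.78. And where does the step end? The reaction energy in electronic energy between the separate, relaxed molecules of the two sides at ωB97M-V/def2-TZVP//B3LYP-D3(BJ)/def2-SVP in the gas phase for the dimethoxymethyl member, -49.0 kcal/mol, is lower than that for the dimethoxyboryl member, -45.9 kcal/mol.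

Now the atom that carries the group. The charge on C4 at the transition state of the dimethoxymethyl member, -0.11 e, is more positive than that at the transition state of the dimethoxyboryl member, -0.25 e. At the other end of the alkene sits C7, and the charge on C7 at the transition state of the dimethoxymethyl member, -0.31 e, is more negative than that at the transition state of the dimethoxyboryl member, -0.27 e.

Does the charge on C7 go along with the barrier here?

In this pair the lower barrier in electronic energy above the separated molecules at ωB97M-V/def2-TZVP//B3LYP-D3(BJ)/def2-SVP in the gas phase goes with the less negative charge on C7 at the transition state.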